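The question is what happens in the step `O=c1o[cH:1][cH:3][cH:2][c:5]1F.CS[C:7]#[CH:8]>>CS[C:7]1=[CH:8][C@:5]2(F)C(=O)O[C@H:1]1[CH:3]=[CH:2]2`: which bonds change, how high the barrier stands and what the transition state looks like.

The forecaster pictured the fluorinated ring as the diene and the alkyne as the component that adds across it. As drawn, from left to right, this step is a Diels-Alder reaction of a 2-pyrone with an alkyne. Partner A is `O=c1o[cH:1][cH:3][cH:2][c:5]1F`, which bears C1, C2, C3 and C5, and partner B is `[CH:8]#[C:7]SC`, which bears C7 and C8.

The drawing settles the connectivity. In the ring of partner A, C1 stands next to the ring oxygen, and C5 carries the fluorine and stands next to the carbonyl carbon. In partner B, C7 carries the methylthio group and C8 carries a hydrogen. Two bonds form, C5-C8 and C1-C7, and no bond breaks, so the ester group ends up as a bridge in the product. C2-C3 rises to a double bond, C5-C2 drops to a single bond, and C3-C1 drops to a single bond. The triple bond between C7 and C8 ends as a double bond.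

The forecaster reasoned that the carbonyl group and the fluorine would make partner A electron-poor and that the sulfur of partner B would push density onto C8. It reasoned that C8 should be the nucleophilic end of the alkyne and that C7 should best carry positive character, but it mistook C5 for the electrophilic end of the diene, which in this pyrone is C1. The forecaster expected C5-C8 to be considerably more developed than C1-C7 at the transition state, with C5-C8 the shorter distance and C1-C7 clearly the longer one. The forecaster argued that the stiff pi system of an alkyne should raise the cost of the step and that the polarization between the partners should lower it. It reasoned that the fluorine should resist pyramidalization at C5 and nudge the barrier up, but the premise is probably mistaken, as fluorine generally eases pyramidalization at the carbon that bears it. The forecaster reasoned that both forming bonds would still be long and that one would be ahead of the other; it concluded that the transition state would be central.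

Now the computed path. In the calculation, the path runs in one stage, and along the path C5-C8 and C1-C7 change together.

The optimised transition state has a C5-C8 distance of 2.18 Å at the transition state. The forecast of 2.15 Å for C5-C8 is 0.03 Å shorter than the calculated value and counts as a hit. The other forming bond stands at a C1-C7 distance of 2.27 Å. The forecast of 2.50 Å for C1-C7 is 0.23 Å longer than the calculated value. Set side by side, C1-C7 at the transition state, 2.27 Å, is longer than C5-C8, 2.18 Å. The finished bonds come out at a C5-C8 distance of 1.52 Å at the product end of the path and a C1-C7 distance of 1.53 Å.

Bond orders are Wiberg bond orders in the IAO basis and charges are IAO charges, at B3LYP-D3(BJ)/def2-SVP. The ring of partner A has C2-C3 with a bond order of 1.44 at the transition state, C5-C2 with a bond order of 1.35 and C3-C1 with a bond order of 1.40. The alkyne unit shows C8-C7 with a bond order of 2.37. The new bonds show C5-C8 with a bond order of 0.32 and C1-C7 with a bond order of 0.31. C5-C8 has covered 33% of the way to its product bond order, and C1-C7 has covered 32% of the way to its product bond order. On average the two forming bonds stand at 32% of their change in bond order, with a synchronicity of 0.97 at the transition state. C5-C8 and C1-C7 are thus more evenly developed than the forecaster expected. The blind forecast that the transition state would be central does not hold: the transition state is early.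

Turning to the frontier orbitals, partner B has the HOMO of partner B at -6.2 eV at B3LYP-D3(BJ)/def2-SVP and partner A has the LUMO of partner A at -2.0 eV at B3LYP-D3(BJ)/def2-SVP. The gap from the HOMO of partner A to the LUMO of partner B at B3LYP-D3(BJ)/def2-SVP, 6.6 eV, is larger than the gap from the HOMO of partner B to the LUMO of partner A at B3LYP-D3(BJ)/def2-SVP, 4.2 eV. On the charges, partner A has given up 0.04 e of charge at the transition state, and partner B has taken up 0.04 e of charge at the transition state.

On the energies, what follows is electronic energy at ωB97M-V/def2-TZVP on geometries from B3LYP-D3(BJ)/def2-SVP in the gas phase wherever nothing else is named, with each barrier counted from the complex of the two partners. The step comes with a -37.5 kcal/mol reaction energy in electronic energy between the minima at the two ends of the path at ωB97M-V/def2-TZVP//B3LYP-D3(BJ)/def2-SVP in the gas phase. In a split of the transition state into its two distorted partners, the 17.9 kcal/mol of electronic energy to distort partner A, the 12.0 kcal/mol of electronic energy to distort partner B and the electronic interaction energy of -15.4 kcal/mol between them add up to the barrier of 14.5 kcal/mol in electronic energy above the separated molecules at B3LYP-D3(BJ)/def2-SVP in the gas phase. The height asked for in the question is a barrier in electronic energy above the complex of the two partners at ωB97M-V/def2-TZVP//B3LYP-D3(BJ)/def2-SVP in the gas phase that comes to 23.9 kcal/mol. The blind forecast of 22.0 kcal/mol for the barrier in electronic energy above the complex of the two partners at ωB97M-V/def2-TZVP//B3LYP-D3(BJ)/def2-SVP in the gas phase lies 1.9 kcal/mol under the calculated value and counts as a hit.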